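How do I read this step from its structures, and where does it stand among the steps of its class?

Begin with the drawing, and with what sits at the atoms that react: `[CH2:1]=[N+:2]=[N-:7].COC(=O)[C:3]1=[CH:8]C(=O)C=CC1=O>>COC(=O)[C@@:3]12C(=O)C=CC(=O)[C@@H:8]1[N:7]=[N:2][CH2:1]2`. The step drawn here, read from left to right, is a 1,3-dipolar cycloaddition of a diazo compound to an alkene.

The left-hand molecule is diazomethane, `[CH2:1]=[N+:2]=[N-:7]`. In it, C1 is a methylene end carrying two hydrogens, N2 is the middle atom with a formal plus charge, and N7 is the terminal atom with a formal minus charge. The other molecule, `COC(=O)[C:3]1=[CH:8]C(=O)C=CC1=O`, is a ring of six carbons with two ketone groups in the ring. Its ring double bond C3-C8 is the one that reacts. C3 bears the methyl ester group and is bonded to one of the ketone carbons, while C8 bears a hydrogen and is bonded to the other ketone carbon.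

The product, `COC(=O)[C@:3]12[CH2:1][N:2]=[N:7][C@H:8]1C(=O)C=CC2=O`, is a single neutral molecule with two fused rings. A new five-membered ring made of C1, N2, N7, C8 and C3 shares its C3-C8 edge with the six-membered ring. The new bonds are C1-C3 and N7-C8. C1-N2 drops to a single bond, and C3-C8 drops to a single bond. The formal charges on N2 and N7 are gone, and the new ring holds a nitrogen-nitrogen double bond. On the product side, C1 is a methylene group lying between N2 and C3. C3 has four carbon neighbours: the ester carbon, a ketone carbon, C8 and C1. C8 carries its hydrogen, a ketone carbon, C3 and N7.

One set of geometries, optimised at B3LYP-D3(BJ)/def2-SVP, serves both levels; reaction energies are differences between the separate, relaxed molecules of the two sides; the energies are electronic, in the gas phase. This step's reaction energy is -29.2 kcal/mol at B3LYP-D3(BJ)/def2-SVP and -24.6 kcal/mol at B3LYP-D3(BJ)/def2-TZVP; the shift is +4.6 kcal/mol. In this class, with 719 steps counted, the same change of level shifts the reaction energy by +4.7 kcal/mol in the median, by +3.8 kcal/mol to +6.3 kcal/mol in eight of ten; this step is among those counted and lies inside that span. On a further step of the class, the estimate of the reaction energy at B3LYP-D3(BJ)/def2-TZVP is the value at B3LYP-D3(BJ)/def2-SVP plus 4.7 kcal/mol, allowing 1.6 kcal/mol (how far that span reaches from its median); what the margin covers is the shift's spread among the counted steps, not the error of either level. For this step the rule yields -29.2 kcal/mol plus 4.7 kcal/mol, that is -24.5 kcal/mol; at B3LYP-D3(BJ)/def2-TZVP the calculation gives -24.6 kcal/mol, a gap of 0.1 kcal/mol, inside the margin. This step's reaction energy is better taken from ωB97M-V/def2-TZVP, which on the same geometries gives -35.4 kcal/mol.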